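`C[CH:2]=[N+:7]=[N-:8].CC(=O)N[C:1](C)=[CH2:3]`

C2 sits at the carbon end of the diazo unit and carries one methyl group and one hydrogen, with N7 next to it and N8 at the end. In the other partner C1 carries a methyl group and the acetamido nitrogen, and C3 is a bare methylene end. As drawn: `C[CH:2]=[N+:7]=[N-:8].CC(=O)N[C:1](C)=[CH2:3]>>CC(=O)N[C@@:1]1(C)[N:8]=[N:7][C@H:2](C)[CH2:3]1`.

The step drawn here, read from left to right, is a 1,3-dipolar cycloaddition of a diazo compound to an alkene.

C2-C3 forms and N8-C1 forms. C3-C1 drops to a single bond, and C2-N7 drops to a single bond. The product ring holds five atoms: C1, N8, N7, C2 and C3.

From the structures alone, how high should the barrier be? The forecaster reasoned that both partners were electron-rich. It thought the gap between dipole and alkene should not be especially small, and it judged that this alkene was not an activated one. The forecaster expected the methyl groups and the acetamido group at the forming bonds to push the barrier a bit above that of a plain alkene. The forecaster reasoned that two pi bonds turning into two sigma bonds should make the step strongly exothermic. It expected the lost conjugation of the alkene to take some of that back.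

Time for the calculation. The setting, unless another is named: electronic energy, ωB97M-V/def2-TZVP//B3LYP-D3(BJ)/def2-SVP, the gas phase, with a barrier measured from the complex of the two partners. The calculation gives a barrier of 19.5 kcal/mol at ωB97M-V/def2-TZVP//B3LYP-D3(BJ)/def2-SVP in the gas phase, in electronic energy, above the complex of the two partners. The blind forecast of 15.0 kcal/mol for the barrier in electronic energy above the complex of the two partners at ωB97M-V/def2-TZVP//B3LYP-D3(BJ)/def2-SVP in the gas phase came out 4.5 kcal/mol too low.

Now I walk through the kinds of energy for this one saddle point. The first rung of that ladder brings a barrier of 19.9 kcal/mol at ωB97M-V/def2-TZVP//B3LYP-D3(BJ)/def2-SVP in the gas phase, in electronic energy with zero-point energy, above the complex of the two partners. Then comes a barrier of 18.7 kcal/mol at ωB97M-V/def2-TZVP//B3LYP-D3(BJ)/def2-SVP in the gas phase, in enthalpy, above the complex of the two partners.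

The free energy of activation is the free-energy difference between the saddle point and the starting minimum, the quantity that enters a rate through the exponential of transition state theory.

Computed that way, the saddle point stands at a barrier of 22.8 kcal/mol at ωB97M-V/def2-TZVP//B3LYP-D3(BJ)/def2-SVP in the gas phase, in free energy (harmonic, 1 atm), above the complex of the two partners. Treating the low modes after Grimme brings a barrier of 21.7 kcal/mol at ωB97M-V/def2-TZVP//B3LYP-D3(BJ)/def2-SVP in the gas phase, in free energy (low modes after Grimme, 1 atm), above the complex of the two partners. On to the standard state, where the calculation has a barrier of 22.8 kcal/mol at ωB97M-V/def2-TZVP//B3LYP-D3(BJ)/def2-SVP in the gas phase, in free energy (harmonic, 1 M), above the complex of the two partners. With the low-mode treatment kept, the same change brings a barrier of 21.7 kcal/mol at ωB97M-V/def2-TZVP//B3LYP-D3(BJ)/def2-SVP in the gas phase, in free energy (low modes after Grimme, 1 M), above the complex of the two partners.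

Now the level of theory. The barrier in electronic energy above the complex of the two partners in the gas phase, always with the saddle point and the minima on both sides as optimised at B3LYP-D3(BJ)/def2-SVP, comes to 18.1 kcal/mol at B3LYP-D3(BJ)/def2-SVP, 18.9 kcal/mol at M06-2X/6-311+G(d,p), 19.5 kcal/mol at ωB97X-D/6-311+G(d,p), 20.5 kcal/mol at ωB97X-D/def2-SVP and 19.5 kcal/mol at ωB97M-V/def2-TZVP. Shift by shift, set against B3LYP-D3(BJ)/def2-SVP, M06-2X/6-311+G(d,p)//B3LYP-D3(BJ)/def2-SVP moves the barrier, counted from the complex of the two partners, by 0.8 kcal/mol: the two values count as about the same; both barriers are in electronic energy in the gas phase. Then set against B3LYP-D3(BJ)/def2-SVP, ωB97X-D/6-311+G(d,p)//B3LYP-D3(BJ)/def2-SVP raises the barrier, counted from the complex of the two partners, by 1.4 kcal/mol; both barriers are in electronic energy in the gas phase. And set against B3LYP-D3(BJ)/def2-SVP, ωB97X-D/def2-SVP//B3LYP-D3(BJ)/def2-SVP raises the barrier, counted from the complex of the two partners, by 2.4 kcal/mol; both barriers are in electronic energy in the gas phase.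

Continuum solvent comes in at the end. Going from the gas phase to a conductor-like polarizable continuum model of toluene at B3LYP-D3(BJ)/def2-SVP, in electronic energy, moves the barrier, counted from the complex of the two partners, by 0.2 kcal/mol: the two values count as about the same. For the other model of that solvent, going from the gas phase to the SMD (solvation model based on density) continuum model of toluene at B3LYP-D3(BJ)/def2-SVP, in electronic energy, moves the barrier, counted from the complex of the two partners, by 0.4 kcal/mol: the two values count as about the same. With the second solvent, going from the gas phase to a conductor-like polarizable continuum model of acetonitrile at B3LYP-D3(BJ)/def2-SVP, in electronic energy, moves the barrier, counted from the complex of the two partners, by 0.3 kcal/mol: the two values count as about the same. And once again with the other model, going from the gas phase to the SMD (solvation model based on density) continuum model of acetonitrile at B3LYP-D3(BJ)/def2-SVP, in electronic energy, moves the barrier, counted from the complex of the two partners, by 0.5 kcal/mol: the two values count as about the same.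

Where does the step lead? The path closes with a reaction energy of -27.3 kcal/mol at B3LYP-D3(BJ)/def2-SVP in the gas phase, in electronic energy, between the minima at the two ends of the path. It also closes with a reaction energy of -36.9 kcal/mol at ωB97M-V/def2-TZVP//B3LYP-D3(BJ)/def2-SVP in the gas phase, in electronic energy, between the minima at the two ends of the path. The blind forecast of -37.0 kcal/mol for the reaction energy in electronic energy between the minima at the two ends of the path at ωB97M-V/def2-TZVP//B3LYP-D3(BJ)/def2-SVP in the gas phase came out 0.1 kcal/mol too low, which counts as a hit.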